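`CC/[CH:7]=[N+:1](/C)[CH2-:8].C/[CH:3]=[CH:2]\C(F)(F)F`

On one side the reacting atoms are a row of three: C7, N1 and C8. An ethyl group and a hydrogen sit on C7, a methyl group sits on N1, and C8 is a methylene end with two hydrogens. As drawn, N1 bears the formal positive charge, C8 bears the formal negative charge, and C7-N1 is a double bond. The other partner has a double bond between C2 and C3; C2 bears a trifluoromethyl group, C3 bears a methyl group, and each of the two also keeps one hydrogen. The reaction as drawn is `CC/[CH:7]=[N+:1](/C)[CH2-:8].C/[CH:3]=[CH:2]\C(F)(F)F>>CC[C@@H:7]1[N:1](C)[CH2:8][C@@H:3](C)[C@H:2]1C(F)(F)F`. The step drawn here, read from left to right, is a 1,3-dipolar cycloaddition of an azomethine ylide to an alkene. Reading the two sides against each other, C7 ends up bonded to C2 and C8 to C3, so two bonds form, C7-C2 and C8-C3. N1, C7, C2, C3 and C8 then make up a ring of five atoms, with the ethyl group on C7, the trifluoromethyl group on C2, and a methyl group each on C3 and N1. C7-N1 drops to a single bond, and C2-C3 drops to a single bond. The formal charges on N1 and C8 are gone in the product, where N1 has three single bonds to carbon. The transition state treated here is endo, with methyl as the reference group on the alkene.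

Numbers now enter, under two conventions. The level is B3LYP-D3(BJ)/def2-SVP in the gas phase, the energies are given in electronic energy and a barrier is counted from the complex of the two partners, unless something else is named. By bond order is meant the Wiberg bond order in the IAO basis. Where does the transition state lie on the stretch of the path in which C7-C2 and C8-C3 form? 25% of the stretch of the path in which the bonds change lies before the transition state. The atom pairs to look at are C7 with C2 and C8 with C3: 25% of the way along the stretch of the path in which the bonds change, the electronic energy at B3LYP-D3(BJ)/def2-SVP in the gas phase lies 1.3 kcal/mol above the complex of the two partners; C7-C2 measures 2.56 Å (bond order 0.18), C8-C3 measures 2.50 Å (0.25). How high is the transition state? The calculation gives a barrier of 1.3 kcal/mol in electronic energy above the complex of the two partners at B3LYP-D3(BJ)/def2-SVP in the gas phase. Beside that barrier stands a barrier of 2.8 kcal/mol in electronic energy above the complex of the two partners at ωB97M-V/def2-TZVP//B3LYP-D3(BJ)/def2-SVP in the gas phase. How far have the two forming bonds come at the transition state? The two forming bonds have made 18% of their change in bond order at the transition state, on average: by that measure (under 40% early, over 60% late) it is early; where it lies on the way, in per cent of the stretch, is another measure. Then C7-C2 and C8-C3 are again the bonds to look at: 75% of the way along the stretch of the path in which the bonds change, the electronic energy at B3LYP-D3(BJ)/def2-SVP in the gas phase lies 26.0 kcal/mol below the complex of the two partners; C7-C2 measures 2.03 Å (bond order 0.72), C8-C3 measures 1.78 Å (0.86). At 75% of that stretch the path is not yet at its end: the energy there lies 33.3 kcal/mol above the minimum at the product end of the path. The step has a reaction energy that comes to -59.3 kcal/mol in electronic energy between the minima at the two ends of the path at B3LYP-D3(BJ)/def2-SVP in the gas phase.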